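The drawing as given, reactant on the left, product on the right: `CC/[N:7]=[C:1](\c1ccoc1)[N:9](C)[C:8](C)=O>>CC[N:7](/[C:1](c1ccoc1)=[N:9]/C)[C:8](C)=O`. As drawn, from left to right, this step is a 1,3-shift of an acyl group between the two nitrogens of an amidine.

Left side, for my own reference. C1 is the amidine carbon, and it carries three groups: N7 by a double bond, N9 by a single bond, and a furan substituent by a single bond. That substituent is a ring of five atoms, four carbons and one oxygen. The ring atom joined to C1 is a carbon whose two ring neighbours are both carbons, with the ring oxygen one atom removed from it. N7 bears an ethyl group, and its only other neighbour is C1. N9 has three carbon neighbours: C1, a methyl group and C8. C8 is the carbonyl carbon of an acetyl group, so besides N9 it holds a methyl group and a doubly bonded oxygen. The drawing shows no formal charges on either side, and reactant and product are isomers.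

Four bonds change in this one step. C8-N9 breaks and C8-N7 forms. C1-N7 drops to a single bond, and N9-C1 rises to a double bond. The furan ring, the ethyl group and both methyl groups have the same bonds on both sides, and so does the carbonyl oxygen on C8. In the product, N7 bears the ethyl group, the acetyl group and C1, all by single bonds. N9 bears its methyl group and is doubly bonded to C1, which still carries the furan substituent.

Both barriers count from the reactant at its lowest located minimum, at B3LYP-D3(BJ)/def2-SVP in the gas phase, with geometries and harmonic frequencies of that level; in this class one molecule passes through the saddle point. The energy that vibrations keep at absolute zero, the zero-point energy, differs between starting point and saddle point: that difference is added. In electronic energy 29.1 kcal/mol, with zero-point energy 27.7 kcal/mol: this reaction's correction comes to -1.4 kcal/mol. 59 reactions counted for the class: a median correction of -1.7 kcal/mol, four in five between -2.0 kcal/mol and -1.4 kcal/mol. Taking 1.7 kcal/mol off the electronic barrier of each of these reactions gave the one with zero-point energy to within 0.3 kcal/mol in at least four cases in five: the margin to keep. Here: 27.4 kcal/mol with the median correction, 27.7 kcal/mol by the calculation: 0.3 kcal/mol apart, inside the margin.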